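I start with the groups in `c1cncc([C:2](c2cccnc2)=[CH:4][CH2:1][N:6]=[N+:5]=[N-:3])c1`. C2 carries two pyridine rings and a double bond to C4. C4 carries one hydrogen and connects to C1. C1 is a methylene end, and it carries the azide through N6. The outer azide nitrogen is N3. That outer nitrogen and C2 are the atoms that meet. The step as drawn is `c1cncc([C:2](c2cccnc2)=[CH:4][CH2:1][N:6]=[N+:5]=[N-:3])c1>>c1cncc([C:2](c2cccnc2)([N:3]=[N+:5]=[N-:6])[CH:4]=[CH2:1])c1`. As drawn, from left to right, this step is a [3,3]-sigmatropic shift of an allylic azide (Winstein rearrangement).

Now I list the changes. N3-C2 forms. N6-C1 breaks. C1-C4 rises to a double bond, and C4-C2 drops to a single bond. The product has both pyridine rings and the azide on C2, with a vinyl group beside them. Bond orders are Wiberg bond orders in the IAO basis and charges are IAO charges, at B3LYP-D3(BJ)/def2-SVP.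

I have three questions. How stretched is each reacting bond at the saddle point? How far has each come? Which one moves ahead?

I begin with the two ends of the path. The reactant has an N6-C1 distance of 1.49 Å at the reactant end of the path. The product has an N3-C2 distance of 1.50 Å at the product end of the path. The saddle point, with a single imaginary frequency of 235i cm-1, has 2.17 Å for N3-C2 and 2.31 Å for N6-C1 at the transition state.

Now the progress. N3-C2 has covered 35% of the way to its product bond order. N6-C1 has covered 75% of the way to its product bond order. Those two bonds stand at N3-C2 with a bond order of 0.32 and N6-C1 with a bond order of 0.24. Which one moves ahead? Along the path N6-C1 changes before N3-C2. Is there a pause along the way? Along the path the bonds change in one stage. Where does the saddle point lie? The saddle point is central, and on average the two forming and breaking bonds stand at 55% of their change in bond order at the transition state.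

I check the rest of the chain at that point. The carbon part has C1-C4 with a bond order of 1.59 and C4-C2 with a bond order of 1.31. The azide part has N3-N5 with a bond order of 1.85 and N5-N6 with a bond order of 1.97.

Does N3 gain charge as it reaches C2? N3 shows a charge of -0.20 e on N3 at the reactant end of the path, then a charge of -0.35 e on N3 at the transition state. C2 shows a charge of 0.00 e on C2 at the reactant end of the path, then a charge of 0.11 e on C2 at the transition state.

Now I turn to the energy. Unless something else is named, an energy here is a free energy (harmonic, 1 atm) at ωB97M-V/def2-TZVP on geometries from B3LYP-D3(BJ)/def2-SVP in the gas phase, and a barrier is counted from the minimum at the reactant end of the path. How high is the step? The calculation gives a 29.1 kcal/mol barrier at ωB97M-V/def2-TZVP//B3LYP-D3(BJ)/def2-SVP in the gas phase, in free energy (harmonic, 1 atm), above the minimum at the reactant end of the path. Where does the step end? It closes with a reaction energy of 6.8 kcal/mol at ωB97M-V/def2-TZVP//B3LYP-D3(BJ)/def2-SVP in the gas phase, in free energy (harmonic, 1 atm), between the minima at the two ends of the path.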